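Notes to self on one saddle point at several levels. Start with the drawing: `N#C[c:1]1[cH:8][cH:9]o[cH:7]1.c1coc([CH:2]=[S:4])n1>>N#C[C:1]1=[CH:8][C@@H:9]2O[C@H:7]1[C@H:2](c1ncco1)[S:4]2`. On the furan side, C7 and C9 are the two carbons that gain a new bond. Each carries one hydrogen, and each is bonded to the ring oxygen. C7 is also bonded to C1, and C1 carries the cyano group, so that group stands right next to a reacting carbon. C9 is bonded to C8, which carries a hydrogen. On the other partner, C2 carries a hydrogen and the oxazole ring, and S4 is double-bonded to C2 and has no other neighbour.

Now the bookkeeping from the drawing. C7-C2 forms and C9-S4 forms, which makes two new bonds. C1-C8 rises to a double bond, while C7-C1 and C8-C9 each drop to a single bond. C2-S4 drops to a single bond as well. In the product the ring oxygen bridges C7 and C9, and the C2-S4 unit links those two carbons too.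

As drawn, from left to right, this step is a hetero-Diels-Alder reaction of a diene with a thiocarbonyl compound.

The saddle point and the minima on both sides were optimised at B3LYP-D3(BJ)/def2-SVP in gas phase. At the saddle point the reacting atoms form a ring of six atoms, and the transition state is endo. Every other level here is a single point on those optimised structures.

Open questions: how high is the barrier, what is the reaction energy, and how far do these numbers differ from level to level?

Energies are given in electronic energy at B3LYP-D3(BJ)/def2-SVP in the gas phase and a barrier is counted from the separated molecules, unless something else is named. The calculation has a 5.6 kcal/mol barrier above the separated molecules, in electronic energy at B3LYP-D3(BJ)/def2-SVP in the gas phase. For the step as a whole it has a reaction energy of -9.5 kcal/mol between the separate, relaxed molecules of the two sides, in electronic energy at B3LYP-D3(BJ)/def2-SVP in the gas phase.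

Next comes B3LYP-D3(BJ)/6-31G(d), a single point with another basis set. It gives a 5.7 kcal/mol barrier above the separated molecules, in electronic energy at B3LYP-D3(BJ)/6-31G(d)//B3LYP-D3(BJ)/def2-SVP in the gas phase. Its counterpart for the whole step is a reaction energy of -10.2 kcal/mol between the separate, relaxed molecules of the two sides, in electronic energy at B3LYP-D3(BJ)/6-31G(d)//B3LYP-D3(BJ)/def2-SVP in the gas phase. Set against B3LYP-D3(BJ)/def2-SVP, B3LYP-D3(BJ)/6-31G(d)//B3LYP-D3(BJ)/def2-SVP moves the barrier, counted from the separated molecules, by 0.1 kcal/mol: the two values count as about the same; both barriers are in electronic energy in the gas phase.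

The remaining name is ωB97X-D/def2-SVP, another single point, this time with another density functional. What does this one give? The answer is a 7.8 kcal/mol barrier above the separated molecules, in electronic energy at ωB97X-D/def2-SVP//B3LYP-D3(BJ)/def2-SVP in the gas phase. For the whole step it comes with a reaction energy of -13.4 kcal/mol between the separate, relaxed molecules of the two sides, in electronic energy at ωB97X-D/def2-SVP//B3LYP-D3(BJ)/def2-SVP in the gas phase. Set against B3LYP-D3(BJ)/def2-SVP, ωB97X-D/def2-SVP//B3LYP-D3(BJ)/def2-SVP raises the barrier, counted from the separated molecules, by 2.2 kcal/mol; both barriers are in electronic energy in the gas phase.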